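The same two molecules, the nitro-substituted diene `O=[N+]([O-])/[CH:4]=[CH:8]/[CH:6]=[CH2:2]` and the unsaturated lactone `O=C1OC[CH:1]=[CH:9]1`, can join in four ways, and the case is worth setting out for what it does and does not tell. In each of the four, the reacting atoms form a ring of six atoms at the transition state. In the diene, C4 bears the nitro group and C2 is the methylene end. In the lactone, C9 is bonded to the carbonyl carbon and C1 to the ring methylene group.

The fork is twofold. On the two meta paths, C2-C9 forms and C4-C1 forms. On the two ortho paths the partners are exchanged: C2-C1 forms and C4-C9 forms. Within each pairing there is an endo and an exo mode of approach, which give diastereomeric products. The exo meta path leads to `O=C1OC[C@H:1]2[C@@H:9]1[CH2:2][CH:6]=[CH:8][C@@H:4]2[N+](=O)[O-]`, the endo ortho path to `O=C1OC[C@H:1]2[CH2:2][CH:6]=[CH:8][C@@H:4]([N+](=O)[O-])[C@@H:9]12`, the exo ortho path to `O=C1OC[C@H:1]2[CH2:2][CH:6]=[CH:8][C@H:4]([N+](=O)[O-])[C@@H:9]12` and the endo meta path to `O=C1OC[C@@H:1]2[C@H:9]1[CH2:2][CH:6]=[CH:8][C@@H:4]2[N+](=O)[O-]`. On every path C6-C8 rises to a double bond, while C2-C6 and C8-C4 each drop to a single bond, as does the ring double bond of the lactone.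

Three questions are open. How far has each new bond come at each saddle point? How high is each barrier from the common zero? Which quantity at the transition state goes along with the barrier?

On the matter of definitions, charges are IAO charges and bond orders are Wiberg bond orders in the IAO basis, at B3LYP-D3(BJ)/def2-SVP. For the exo meta path, C2-C9 has made 34% of its change in bond order at the transition state of the exo meta path, and C4-C1 has made 34% of its change in bond order. In the words of the analysis, at the transition state of the exo meta path, C2-C9 and C4-C1 are about equally far along. Turning to the endo ortho path, C2-C1 has made 41% of its change in bond order at the transition state of the endo ortho path, and C4-C9 has made 28% of its change in bond order. For the exo ortho path, C2-C1 has made 39% of its change in bond order at the transition state of the exo ortho path, and C4-C9 has made 29% of its change in bond order. Finally, for the endo meta path, C2-C9 has made 34% of its change in bond order at the transition state of the endo meta path, and C4-C1 has made 35% of its change in bond order; here too, at the transition state of the endo meta path, C4-C1 and C2-C9 are about equally far along. As to the place of the saddle points along the reaction, the transition state is early in all four paths.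

The barriers need a convention: energies are given in electronic energy at ωB97M-V/def2-TZVP//B3LYP-D3(BJ)/def2-SVP in the gas phase, unless something else is named, and a barrier is counted from the separated molecules. The four computed values stand as follows, in rising order of the barrier in electronic energy above the separated molecules at ωB97M-V/def2-TZVP//B3LYP-D3(BJ)/def2-SVP in the gas phase: the endo meta path, 17.8 kcal/mol; the exo meta path, 19.1 kcal/mol; the endo ortho path, 21.6 kcal/mol; the exo ortho path, 23.1 kcal/mol. The series spans a range of 5.3 kcal/mol between the lowest and the highest value of the barrier in electronic energy above the separated molecules at ωB97M-V/def2-TZVP//B3LYP-D3(BJ)/def2-SVP in the gas phase in the series. On the verdict, the endo meta path is favoured over the exo meta path, of the paths computed. The gap is what the calculation gives and nothing beyond it: the barrier in electronic energy above the separated molecules at ωB97M-V/def2-TZVP//B3LYP-D3(BJ)/def2-SVP in the gas phase of the exo meta path lies 1.3 kcal/mol above that of the endo meta path. Between the two endo modes, the barrier in electronic energy above the separated molecules at ωB97M-V/def2-TZVP//B3LYP-D3(BJ)/def2-SVP in the gas phase of the endo ortho path lies 3.8 kcal/mol above that of the endo meta path.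

What sets the transition states apart? One candidate is the product side, for which the computed values are, in rising order of the reaction energy in electronic energy between the separate, relaxed molecules of the two sides at ωB97M-V/def2-TZVP//B3LYP-D3(BJ)/def2-SVP in the gas phase: the exo ortho path, -44.5 kcal/mol, and the exo meta path, -43.8 kcal/mol, about the same; the endo ortho path, -41.5 kcal/mol, and the endo meta path, -41.2 kcal/mol, about the same. Does the reaction energy go along with the barrier here?

Among the four paths, in three of the four pairs that differ in both, the lower barrier in electronic energy above the separated molecules at ωB97M-V/def2-TZVP//B3LYP-D3(BJ)/def2-SVP in the gas phase goes with the higher reaction energy between the separate, relaxed molecules of the two sides, in the other one with the lower; in two further pairs the barrier differs though the reaction energy does not.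

The other candidate is the distribution of charge over the reacting carbons. For the methylene end of the diene the optimised saddle points give, in rising order of the charge on C2 at the transition state: the endo ortho path, -0.24 e, and the exo ortho path, -0.24 e, about the same; the endo meta path, -0.21 e, and the exo meta path, -0.21 e, about the same. Does the charge on C2 go along with the barrier?

Among the four paths, in every pair that differs in both, the lower barrier in electronic energy above the separated molecules at ωB97M-V/def2-TZVP//B3LYP-D3(BJ)/def2-SVP in the gas phase goes with the less negative charge on C2 at the transition state; in two further pairs the barrier differs though that charge does not.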